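`c1coc([C:2]2=[CH:4][C:7](=[O:5])[C:6](=[O:10])[O:3]2)n1`

The starting ring has five atoms, four carbons and the oxygen O3. C2 carries an oxazole ring, joined through the oxazole carbon bonded to both its oxygen and its nitrogen. C2 is also bonded to O3 and double-bonded to C4, which carries one hydrogen. Beside C4 stands C7, a ketone carbon bearing O5, and then C6, a second carbonyl carbon bearing O10, which closes the ring back to O3.

The step as drawn is `c1coc([C:2]2=[CH:4][C:7](=[O:5])[C:6](=[O:10])[O:3]2)n1>>c1coc([C:2]([CH:4]=[C:7]=[O:5])=[O:3])n1.[C-:6]#[O+:10]`. The step drawn here, read from left to right, is a loss of carbon monoxide from a furan-2,3-dione to an alpha-oxoketene. The ring bonds O3-C6 and C6-C7 both break, so C6 leaves with O10 as carbon monoxide. O3-C2 rises to a double bond, C7-C4 rises to a double bond, and C4-C2 drops to a single bond.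

The forecaster pictured both ring bonds to C6 breaking in one concerted event. It reasoned that the electrons would shift smoothly around the ring with no build-up of charge. It thought that the oxazole ring should help moderately by conjugating with the new carbonyl and the ketene. It judged that such a smooth shift in an electron-poor ring should decide the height of the barrier. For the overall energy, the forecaster reasoned that two single bonds would be traded for the strong third bond of carbon monoxide and a ketene. It argued that a ketene should be less stable than the lactone and ketone groups of the ring. It expected the step to be uphill in electronic energy.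

What follows is electronic energy at ωB97M-V/def2-TZVP on geometries from B3LYP-D3(BJ)/def2-SVP in the gas phase wherever nothing else is named, with each barrier counted from the reactant at its lowest located minimum. The climb to the saddle point comes out as a barrier in electronic energy above the reactant at its lowest located minimum at ωB97M-V/def2-TZVP//B3LYP-D3(BJ)/def2-SVP in the gas phase that comes to 25.0 kcal/mol. The blind forecast of 30.0 kcal/mol for the barrier in electronic energy above the reactant at its lowest located minimum at ωB97M-V/def2-TZVP//B3LYP-D3(BJ)/def2-SVP in the gas phase came out 5.0 kcal/mol too high.

A chemist reading this will want to see how the answer moves with the method. With the saddle point and the minima on both sides kept as optimised at B3LYP-D3(BJ)/def2-SVP, the barrier in electronic energy above the reactant at its lowest located minimum in the gas phase comes to 25.4 kcal/mol at B3LYP-D3(BJ)/def2-SVP, 24.1 kcal/mol at B3LYP-D3(BJ)/6-31G(d), 25.9 kcal/mol at ωB97X-D/6-311+G(d,p), 26.6 kcal/mol at ωB97X-D/def2-TZVP and 25.0 kcal/mol at ωB97M-V/def2-TZVP. Taking these one at a time, set against B3LYP-D3(BJ)/def2-SVP, B3LYP-D3(BJ)/6-31G(d)//B3LYP-D3(BJ)/def2-SVP lowers the barrier, counted from the reactant at its lowest located minimum, by 1.3 kcal/mol, both in electronic energy in the gas phase. Next, set against B3LYP-D3(BJ)/def2-SVP, ωB97X-D/6-311+G(d,p)//B3LYP-D3(BJ)/def2-SVP moves the barrier, counted from the reactant at its lowest located minimum, by 0.5 kcal/mol, which counts as about the same, both in electronic energy in the gas phase. Last, set against B3LYP-D3(BJ)/def2-SVP, ωB97X-D/def2-TZVP//B3LYP-D3(BJ)/def2-SVP raises the barrier, counted from the reactant at its lowest located minimum, by 1.2 kcal/mol, both in electronic energy in the gas phase.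

That leaves where the step leads once the ring has opened and the carbon monoxide has gone. The path ends on a reaction energy of 8.5 kcal/mol in electronic energy between the minima at the two ends of the path at ωB97M-V/def2-TZVP//B3LYP-D3(BJ)/def2-SVP in the gas phase. The same path shows a reaction energy of 15.4 kcal/mol in electronic energy between the minima at the two ends of the path at B3LYP-D3(BJ)/def2-SVP in the gas phase. The step also has a reaction energy of 10.4 kcal/mol in electronic energy between the separate, relaxed molecules of the two sides at ωB97M-V/def2-TZVP//B3LYP-D3(BJ)/def2-SVP in the gas phase. The blind forecast of 8.0 kcal/mol for the reaction energy in electronic energy between the separate, relaxed molecules of the two sides at ωB97M-V/def2-TZVP//B3LYP-D3(BJ)/def2-SVP in the gas phase came out 2.4 kcal/mol too low.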